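Read the structures as drawn before trusting any number. `C[C:7]#[N+:9][N-:8]c1ccccc1` carries a methyl group on C7 and a phenyl group on N8, and it is common to both reactions. The partner is either `C[C:4]#[C:6]C(F)(F)F` or `C[C:4]#[C:6]OC`. In each alkyne C4 bears a methyl group, and C6 bears the group that varies: trifluoromethyl in one, methoxy in the other. What must be known about that position? C6 is itself a reacting atom: C7-C6 forms there, N8-C4 forms at the other alkyne carbon, and the changed group sits directly on an atom that gains a bond. The product in each case is a five-membered ring, `Cc1nn(-c2ccccc2)c(C)c1C(F)(F)F` or `COc1c(C)nn(-c2ccccc2)c1C`.

What could be foreseen from the structures alone? The forecaster reasoned that this dipole would pair best with an alkyne that has a low-lying empty orbital. The forecaster thought the trifluoromethyl group would lower that orbital and narrow the gap to the dipole. It reasoned that the methoxy group would raise both frontier orbitals of the alkyne and leave the match poor. The forecaster argued that the oxygen-bearing C6 would be the end that C7 should least want to attack. The forecaster expected the trifluoromethyl member to have the lower barrier, and it guessed a definite size for the gap.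

What follows is electronic energy at ωB97M-V/def2-TZVP on geometries from B3LYP-D3(BJ)/def2-SVP in the gas phase wherever nothing else is named, with each barrier counted from the complex of the two partners. The blind forecast that the trifluoromethyl member would have the lower barrier holds: the barrier in electronic energy above the complex of the two partners at ωB97M-V/def2-TZVP//B3LYP-D3(BJ)/def2-SVP in the gas phase for the trifluoromethyl member, 10.7 kcal/mol, is lower than that for the methoxy member, 14.7 kcal/mol. For the size of the gap, the blind forecast of 4.0 kcal/mol for the gap by which the trifluoromethyl member would lie below the other, both barriers taken in electronic energy above the complex of the two partners at ωB97M-V/def2-TZVP//B3LYP-D3(BJ)/def2-SVP in the gas phase, came out exactly right, which counts as a hit. Seen from one member to the other, the barrier in electronic energy above the complex of the two partners at ωB97M-V/def2-TZVP//B3LYP-D3(BJ)/def2-SVP in the gas phase of the methoxy member lies 4.0 kcal/mol above that of the trifluoromethyl member.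

What has to be known next is what each transition state looks like. Charges are IAO charges and bond orders are Wiberg bond orders in the IAO basis, at B3LYP-D3(BJ)/def2-SVP. How does each saddle point stand on its path? The transition state is early in both members. The bond to look at next is C7-C6, the one that ends on the changed atom. C7-C6 at the transition state of the methoxy member, 2.24 Å, is shorter than that bond at the transition state of the trifluoromethyl member, 2.32 Å. What about N8-C4, at the methyl-bearing carbon? N8-C4 at the transition state of the methoxy member, 2.70 Å, is longer than that bond at the transition state of the trifluoromethyl member, 2.52 Å. How evenly do the two bonds change in the trifluoromethyl member? At the transition state of the trifluoromethyl member, C7-C6 and N8-C4 are about equally far along. Where does each path end? The reaction energy in electronic energy between the minima at the two ends of the path at ωB97M-V/def2-TZVP//B3LYP-D3(BJ)/def2-SVP in the gas phase for the methoxy member, -101.5 kcal/mol, is higher than that for the trifluoromethyl member, -104.8 kcal/mol.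

The charges remain to be checked, atom by atom. Start with C7 and N8, the reacting ends that both members share. The two members are about the same in the charge on C7 and the charge on N8, all at the transition state. Then comes C6, the atom that carries the changed group. The charge on C6 at the transition state of the methoxy member, 0.08 e, is more positive than that at the transition state of the trifluoromethyl member, -0.17 e. And its partner in the alkyne, C4? The charge on C4 at the transition state of the methoxy member, -0.11 e, is more negative than that at the transition state of the trifluoromethyl member, 0.04 e.

Does the charge on C4 go along with the barrier here?

In this pair the lower barrier in electronic energy above the complex of the two partners at ωB97M-V/def2-TZVP//B3LYP-D3(BJ)/def2-SVP in the gas phase goes with the more positive charge on C4 at the transition state.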